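Start with the groups on and next to the reacting atoms, all of which you can read off the reaction as drawn: `CC(=O)OC[c:3]1[n:6][n:2](C)[c:4](=O)[o:7]1>>CC(=O)OC[C:3]#[N+:6][N-:2]C.O=[C:4]=[O:7]`. The step drawn here, read from left to right, is a loss of carbon dioxide from a 1,3,4-oxadiazol-2(3H)-one to a nitrile imine. What sits on the ring? The drawn ring has five atoms: C3, N6, N2, C4 and O7. C3 carries a methylene group, and that methylene carbon bears the oxygen of an acetate ester. N2 carries a methyl group, C4 carries a carbonyl oxygen outside the ring, and O7 stands between C3 and C4. N6 carries no substituent. Which bonds break? Two of them: C3-O7 and N2-C4, and the ring opens. What becomes of the ring atoms? C4, O7 and the carbonyl oxygen make up the small product, where C4-O7 rises to a double bond. In the open-chain product, C3-N6, drawn double in the ring, rises to a triple bond. That chain ends at N2 with its methyl group, and it has a formal positive charge on N6 and a formal negative charge on N2. Every barrier here is an electronic energy at B3LYP-D3(BJ)/def2-SVP; every structure stays as optimised in the gas phase; a solvent model changes the energy alone; the zero of every barrier is the reactant at its lowest located minimum. This step's barrier stands at 55.1 kcal/mol in the gas phase and at 53.4 kcal/mol in a conductor-like polarizable continuum model of toluene, and the shift is -1.7 kcal/mol. In the class as counted, 111 steps, the shifts centre on a median of -2.1 kcal/mol, with eight of ten inside -2.8 kcal/mol to -1.4 kcal/mol; this step is one of the counted; it lies within that span. As for a further step of this class, the barrier in the gas phase less 2.1 kcal/mol serves as the estimate of the one in the conductor-like model of toluene; the margin that goes with the estimate is 0.7 kcal/mol, the farthest that the span runs from its median; the margin speaks of the shift alone and leaves open whether the continuum model is right. Worked through for this step, 55.1 kcal/mol less 2.1 kcal/mol equals 53.0 kcal/mol; the calculation in the conductor-like model of toluene gives 53.4 kcal/mol, and that leaves 0.4 kcal/mol, inside the margin; the barrier in the gas phase, left as it is, lies 1.7 kcal/mol from the value computed in the conductor-like model of toluene.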